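`[Ni:3](<-[C:4]1N(C=CN1c1c(C)cc(cc1C)C)c1c(cc(cc1C)C)C)([Cl:5])[CH2:2][CH2:1]c1cc2c(cc1)oc(c(c2)C(c1ccco1)=O)=S`

The organic partner sits on nickel through C2, a methylene carbon bonded to Ni3 and to C1; C1 carries the benzene ring of a fused system whose second ring holds an oxygen and a thione, with a furyl ketone on the carbon next to the thione carbon. Here is the step: `[Ni:3](<-[C:4]1N(C=CN1c1c(C)cc(cc1C)C)c1c(cc(cc1C)C)C)([Cl:5])[CH2:2][CH2:1]c1cc2c(cc1)oc(c(c2)C(c1ccco1)=O)=S>>[NiH:3]<-1(<-[CH:1](=[CH2:2]1)c1ccc2oc(c(C(c3occc3)=O)cc2c1)=S)(<-[C:4]1N(c2c(cc(cc2C)C)C)C=CN1c1c(C)cc(cc1C)C)[Cl:5]`

What happens here is the loss of a beta hydrogen from a nickel alkyl to the metal. By the drawing, Ni3-H1 forms, and C1-H1 breaks; C1 joins Ni3 as part of the bound alkene. Both geometries and energies were obtained with OrbMol v2 (a neural network potential). In the starting complex Ni3 bears a dimesityl imidazolylidene carbene and chloride. The drawing omits it, but at the start H1 and C1 are already held by Ni3, an agostic contact. On Ni3, C2 lies opposite C4 at the start and the former H1 opposite Cl5 at the end, and no rearranged form was calculated. The complex was taken as a singlet throughout.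

The forecaster was given the drawing, the kind of step, the method and a note on the starting form, but no number. The forecaster took the start as a neutral divalent nickel centre in which the agostic contact had already done much of the work, leaving only a short motion of H1 onto the metal while C1 and C2 became a side-on alkene. C1 was benzylic, it reasoned, which weakened the C1-H1 bond, and the new alkene could conjugate with the fused ring. The ketone and thione drew electrons from that ring, which was thought to help the metal push electrons into the antibonding orbital of C1-H1 and to strengthen back-donation to the alkene. Chloride, a weak donor, seemed able to tolerate a hydride opposite it, while the strongly donating carbene loosened Ni3-C2. Against that, the forecaster weighed the mesityl groups and the crowding of the benzylic carbon at the metal, and it judged the agostic minimum stabilised enough that the barrier could not vanish. It settled on a small barrier and a fairly late saddle point, with Ni3-H1 almost a true hydride bond but a little longer.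

What did the calculation find? Geometry first. C1-H1 is 1.22 Å in the starting form; in the starting form Ni3-C1 reads 2.11 Å. Ni3-H1 is 1.61 Å in the starting form, 1.44 Å at the top of the barrier and 1.44 Å in the final form. The guess of 1.47 Å for Ni3-H1 at the saddle point turned out 0.03 Å too long. No length is given for C1-H1 in the transition structure, where the method is less certain. In the starting form Ni3-C2 is 1.88 Å, at the top of the barrier 2.01 Å. C2-C1 passes from 1.48 Å in the starting form to 1.39 Å at the top of the barrier and to 1.36 Å in the final form. At the top of the barrier Ni3-C4 is 1.90 Å; it is 1.96 Å in the starting form and 1.87 Å in the final form. Ni3-Cl5 runs from 2.17 Å through 2.23 Å at the top of the barrier to 2.27 Å. The angle C4-Ni3-H1 passes from 88° through 83° at the top of the barrier to 78°.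

Now the energy question: how tall is the climb? OrbMol v2 approximates ωB97M-V/def2-TZVPD; a small network trained at this level on like steps corrected the electronic energies. Electronic energies contain no zero-point energy, while a hydrogen moves in this step. Values are gas-phase electronic energy, measured from the starting minimum. This step carries an activation barrier of 4.0 kcal/mol. The barrier belongs to one starting conformer. On the barrier the forecaster offered 5.5 kcal/mol, which is 1.5 kcal/mol too high. The step ends 1.0 kcal/mol below its start. Only this one step of the cycle was computed.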